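What does the barrier of the step `C(c1occc1)[N:5](CC(=O)Nc1ccccc1)Cc1ccco1.[CH3:2][Cl:4]>>c1c(C[N+:5](Cc2ccco2)(CC(=O)Nc2ccccc2)[CH3:2])occ1.[Cl-:4]` amount to, given that one saddle point can be quoted as several different numbers?

The bond N5-C2 forms and the bond C2-Cl4 breaks. N5 is the tertiary amine nitrogen of the substrate, bonded to two furan-bearing methylene groups and to the methylene group next to the amide carbonyl. C2 is the methyl carbon of the chloromethane. In the product N5 carries four carbon substituents and a positive charge, and Cl4 is chloride. The drawing shows a halide displacement at carbon by a tertiary amine.

Two questions stay open. Which kind of energy does a quoted barrier use? From which zero is it counted?

To answer them, gas-phase electronic energy is meant, counted from the separate molecules, unless said otherwise. A neural network potential named OrbMol v2 yielded both geometries and energies. Here the step has a 32.8 kcal/mol barrier in electronic energy above the separated molecules. One initial conformer underlies the barrier.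

Now the kind of energy, going from the bare electronic energy to free energy. The treatment of low modes after Grimme gives each vibration an entropy between that of a harmonic oscillator and that of a free rotor, closer to the rotor the softer the vibration, while zero-point energy and enthalpy stay harmonic. The barrier from the separated molecules grows by 13.8 kcal/mol as free energy (298 K and 1 atm, Grimme's treatment of low modes) takes the place of electronic energy. The saddle point then stands at a 46.6 kcal/mol barrier in free energy above the separated molecules.

Now the zero. The substrate and the chloromethane can be taken apart from each other, or as the pair that the two form. From the complex of the two partners the electronic barrier is 4.7 kcal/mol higher than from the isolated molecules. For the same saddle point the calculation returns a 37.5 kcal/mol barrier in electronic energy above the complex of the two partners. Beside it stands a 40.0 kcal/mol barrier in free energy above the complex of the two partners. The potential imitates ωB97M-V/def2-TZVPD.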